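`c1ccc([C:9](=[O:1])[N-:5][N+:3]#[C:6]c2cccnc2)cc1`

A phenyl ring on the carbonyl carbon C9 and a pyridine ring on the chain-end carbon C6 flank the reacting atoms in `c1ccc([C:9](=[O:1])[N-:5][N+:3]#[C:6]c2cccnc2)cc1>>c1ccc(-[c:9]2[o:1][c:6](-c3cccnc3)[n:3][n:5]2)cc1`. As drawn, from left to right, this step is a ring closure of an N-acyl nitrile imine to a 1,3,4-oxadiazole. The reactant is one open chain, neutral overall, that runs from the phenyl ring through C9, N5, N3 and C6 to the pyridine ring. C9 carries the phenyl ring, a double bond to O1 and a single bond to N5, and N5 bears a formal negative charge. N3 bears a formal positive charge and is joined to C6 by a triple bond. C6 has two neighbours: N3 and a carbon of the pyridine ring, separated from the ring nitrogen by one further carbon. None of the five reacting atoms carries hydrogen. The product is also one molecule, with no formal charges and three rings joined in a row: the phenyl ring, a central five-membered ring of one oxygen, two nitrogens and two carbons, and the pyridine ring. In that central ring, O1 stands between C9 and C6, and N3 and N5 are neighbours. The one new bond is C6-O1, which links the carbonyl oxygen to the other end of the chain; no bond is gone. Written with alternating single and double bonds, the central ring shows the remaining changes: C9-O1 drops to a single bond, N5-C9 rises to a double bond, and C6-N3, triple on the reactant side, is double on the product side. The energies are electronic, in the gas phase; the two levels differ in how the energy is computed, not in the structures: the geometries are those of B3LYP-D3(BJ)/def2-SVP; a reaction energy is the difference between the reactant and the product, each at its lowest located minimum. This step's reaction energy is -32.7 kcal/mol at B3LYP-D3(BJ)/def2-SVP and -41.7 kcal/mol at ωB97M-V/def2-TZVP; the shift is -9.0 kcal/mol. Within the class, over 134 counted steps, the shift has a median of -8.9 kcal/mol, eight of ten from -9.7 kcal/mol to -8.1 kcal/mol; this step is among those counted and lies inside that span. With a further step of this class in hand, its reaction energy at B3LYP-D3(BJ)/def2-SVP less 8.9 kcal/mol stands for the one at ωB97M-V/def2-TZVP, usually to within 0.8 kcal/mol (how far that span reaches from its median); it is the shift's spread that the margin measures: how near either level comes to the true value is another matter. Worked on this step, -32.7 kcal/mol less 8.9 kcal/mol makes -41.6 kcal/mol; the calculation at ωB97M-V/def2-TZVP has -41.7 kcal/mol; the difference, 0.1 kcal/mol, is inside the margin.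

How often such an estimate holds was counted on some computed cases of the class; for further cases it may hold less often.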